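All the forecaster had was the drawing, the list of bonds that change, the level and the medium. It had no energy, no length and no charge from the calculation. A chemist handed the same sheet of structures can read a fair amount from them, so start there.

The reaction as drawn is `CC[N+:8](=[CH2:1])[O-:2].C[C:5](C(F)(F)F)=[CH2:9]>>CC[N:8]1[CH2:1][CH2:9][C@:5](C)(C(F)(F)F)[O:2]1`. The step drawn here, read from left to right, is a 1,3-dipolar cycloaddition of a nitrone to an alkene. Partner A is `[CH2:1]=[N+:8]([O-:2])CC`, which bears C1, O2 and N8, and partner B is `[CH2:9]=[C:5](C)C(F)(F)F`, which bears C5 and C9.

In partner A, C1 is a methylene end, double-bonded to N8. N8 bears the formal positive charge and carries an ethyl group and the oxygen O2, which bears the formal negative charge. In partner B, C9 is a methylene end, double-bonded to C5, and C5 carries a methyl group and a trifluoromethyl group. The C1-C9 bond forms at one end of the new skeleton and the O2-C5 bond forms at the other. The C1-N8 double bond drops to a single bond, and the C9-C5 double bond drops to a single bond. The product is a five-membered ring of N8, C1, C9, C5 and O2, with the ethyl group on N8 and both substituents on C5.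

From here on the reasoning is the forecaster's. The forecaster reasoned that the trifluoromethyl group should lower the empty orbital of partner B and help the reaction along. It expected the methyl and trifluoromethyl groups on C5 to get in the way of the incoming oxygen, and that this should add to the cost. The forecaster concluded that the barrier should end up somewhat above that of an unsubstituted alkene.

For the lengths, the forecaster expected the shorter of the two new contacts to be C1-C9, at the open methylene end. It expected O2-C5 to stay longer, because the two groups on C5 should shield that carbon and the electron pull there should hold back the attack of the oxygen. The forecaster concluded that both new bonds should still be long at the transition state, and that the transition state should be early.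

Now the calculation. Energies are given in electronic energy at ωB97M-V/def2-TZVP//B3LYP-D3(BJ)/def2-SVP in the gas phase and a barrier is counted from the separated molecules, unless something else is named. The path computed for this step runs through the endo saddle point, though the exo one is lower in energy. Endo and exo go by the alkene's methyl group here, and not by its trifluoromethyl group. The climb can be split into what each partner pays to reach the shape of the saddle point and what the two get back from each other. The 14.8 kcal/mol of electronic energy to distort partner A, the 10.1 kcal/mol of electronic energy to distort partner B and the electronic interaction energy of -18.9 kcal/mol between them add up to the barrier of 6.0 kcal/mol in electronic energy above the separated molecules at B3LYP-D3(BJ)/def2-SVP in the gas phase.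

Next comes the height of the climb itself. On the geometries optimised at B3LYP-D3(BJ)/def2-SVP, the saddle point's and those of the minima on both sides, the barrier in electronic energy above the separated molecules in the gas phase comes to 6.0 kcal/mol at B3LYP-D3(BJ)/def2-SVP, 12.3 kcal/mol at M06-2X/def2-TZVP, 4.7 kcal/mol at PBE0-D3(BJ)/def2-SVP, 13.7 kcal/mol at ωB97X-D/def2-TZVP and 11.6 kcal/mol at ωB97M-V/def2-TZVP. The blind forecast of 16.0 kcal/mol for the barrier in electronic energy above the separated molecules at ωB97M-V/def2-TZVP//B3LYP-D3(BJ)/def2-SVP in the gas phase was 4.4 kcal/mol too high. The step as a whole comes with a reaction energy that comes to -36.9 kcal/mol between the separate, relaxed molecules of the two sides, in electronic energy at ωB97M-V/def2-TZVP//B3LYP-D3(BJ)/def2-SVP in the gas phase.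

Turning to the geometry, the path runs in one stage, and the saddle point on it has a single imaginary frequency of 381i cm-1. The carbon-carbon contact comes in with C1-C9 at 2.15 Å at the transition state. The forecast of 2.20 Å for C1-C9 was 0.05 Å too long, which counts as a hit. On the oxygen side the structure has O2-C5 at 2.16 Å. The forecast of 2.42 Å for O2-C5 was 0.26 Å too long. For scale, the ring in the product has C1-C9 at 1.54 Å at the product end of the path and O2-C5 at 1.44 Å.

Lengths alone leave open how much bonding has changed at the saddle point, and bond orders speak to that. The charges are IAO charges and the bond orders are of Wiberg's kind, in the IAO basis, at B3LYP-D3(BJ)/def2-SVP. The two new bonds stand at a C1-C9 bond order of 0.41 at the transition state and an O2-C5 bond order of 0.30. The two drawn double bonds stand at a C1-N8 bond order of 1.37 and a C9-C5 bond order of 1.50. How far have the new bonds come? C1-C9 has covered 40% of the way to its product bond order, and O2-C5 has covered 31% of the way to its product bond order. On average the two forming bonds stand at 36% of their change in bond order. The blind forecast that the transition state would be early holds: the transition state is early.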